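Look first at what hangs on the reacting atoms. In `C[N-:5][N+:8]#[C:2]C(F)(F)F` a methyl group sits on N5, which carries the negative formal charge, and a trifluoromethyl group sits on C2, at the other end of the three-atom chain, with N8 in the middle carrying the positive charge. In `CO[CH:3]=[CH2:9]` a methoxy group and one hydrogen sit on C3, and C9 is a plain methylene end. On the other side of the arrow stands `CO[C@@H:3]1[N:5](C)[N:8]=[C:2](C(F)(F)F)[CH2:9]1`. As drawn, from left to right, this step is a 1,3-dipolar cycloaddition of a nitrile imine to an alkene.

Two bonds are new on the product side: C2-C9 joins the carbon bearing the trifluoromethyl group to the methylene end, and N5-C3 joins the methylated nitrogen to the carbon bearing the methoxy group. The ring that closes has five atoms, running C3, N5, N8, C2, C9. The carbon-nitrogen triple bond of the chain is drawn as a double bond in the product. C9-C3 drops to a single bond. The two formal charges are gone from the nitrogens. N8 carries no group of its own: its neighbours are N5 and C2. C3 now bears four different groups, and the drawing gives it one configuration.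

The comparison is of electronic energies in the gas phase; by reaction energy is meant the difference between the separate, relaxed molecules of the two sides; one set of geometries, optimised at B3LYP-D3(BJ)/def2-SVP, serves both levels. The reaction energy of this step is -63.0 kcal/mol at B3LYP/def2-SVP, -70.7 kcal/mol at B3LYP-D3(BJ)/def2-SVP; that is a shift of -7.7 kcal/mol. Among the 323 steps counted for this class, the shift has its median at -7.1 kcal/mol; -9.2 kcal/mol to -5.6 kcal/mol holds eight of ten; this step is among those counted and lies inside that span. On a further step of the class, take 7.1 kcal/mol off its reaction energy at B3LYP/def2-SVP to estimate the one at B3LYP-D3(BJ)/def2-SVP, allowing 2.1 kcal/mol, that span's farthest reach from its median; it is the shift's spread that the margin measures: how near either level comes to the true value is another matter. Applied to this step, the rule turns -63.0 kcal/mol into -70.1 kcal/mol (less 7.1 kcal/mol); the value computed at B3LYP-D3(BJ)/def2-SVP is -70.7 kcal/mol, 0.6 kcal/mol away, inside the margin.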